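The question: which bonds change in the step `CC(C)C[C@:9]1(C(F)(F)F)[CH2:8][C:2](=O)[O:7]1>>CC(C)C[C:9](C(F)(F)F)=[O:7].O=[C:2]=[CH2:8]`, and how high is its barrier?

C9 carries a trifluoromethyl group and an isobutyl group, and as drawn it is the stereocentre of the reactant. Next to it stand C8, a methylene group with two hydrogens and nothing else on it, and O7, the ring oxygen. C2 is the carbonyl carbon of the lactone: it bears a double-bonded oxygen that has no label, and it has single bonds to C8 and O7. The ring of this lactone has four members.

On the right of the arrow stand two molecules. One is a ketone: C9 still carries the trifluoromethyl and isobutyl groups, and O7 is now its carbonyl oxygen. The other is ketene: C8 keeps its two hydrogens, C2 keeps its oxygen, and the two carbons are joined by a double bond. Every heavy atom of the reactant turns up in one of these two products, no hydrogen changes its place, and all three structures are neutral.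

Going round the ring, the bonds run C9 to C8, C8 to C2, C2 to O7 and O7 to C9. Two bonds on opposite sides of the ring have no counterpart on the right, so C8-C9 and O7-C2 break. The other two ring bonds persist: C8-C2 rises to a double bond in ketene, and C9-O7 rises to a double bond in the ketone. The bonds inside the trifluoromethyl and isobutyl groups take no part. Read from right to left, the same drawing is the addition of ketene across the carbonyl group of the ketone. The drawing names the bonds; the height of the barrier is a matter for the calculation.

Energies are electronic, at B3LYP-D3(BJ)/def2-SVP; the barrier is counted from the minimum at the reactant end of the path; each number in a solvent rests on single points at the gas-phase geometries and is set against the gas phase; 0.5 kcal/mol or less counts as about the same. For this cleavage of the lactone ring the calculation gives a barrier of 54.0 kcal/mol in the gas phase. Acetonitrile raises the barrier by 1.4 kcal/mol in the conductor-like model and raises it by 1.9 kcal/mol in SMD. Toluene raises the barrier by 0.8 kcal/mol in the conductor-like model and raises it by 1.1 kcal/mol in SMD. In the conductor-like model the barrier comes out 0.6 kcal/mol higher in acetonitrile than in toluene. By charge is meant the IAO charge. The labelled atoms are the ring atoms of the lactone, C9, C8, C2 and O7, and at them C8-C9 and O7-C2 break, C8-C2 rises to a double bond and C9-O7 rises to a double bond. At the transition state the labelled atoms bear 0.36 e more charge, signs aside, than at the reactant end of the path. In every 100 steps computed alike whose labelled atoms bear over 0.10 e more charge, signs aside, at the transition state, acetonitrile in the conductor-like model lowers the barrier in 64, raises it in 16 and leaves it about the same in 20: this step belongs to the 16 with the higher barrier; in SMD acetonitrile raises this step's barrier.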